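What could the forecaster see? It could see the two structures, the bonds that change, the level and the medium. It could not see a single number of the calculation. I start from the same drawings, so I name the molecules first. Partner A is `[CH2:8]=[CH:6]/[CH:9]=[CH:2]\C#N`, which bears C2, C6, C8 and C9, and partner B is `C/[CH:4]=[CH:3]/[N+](=O)[O-]`, which bears C3 and C4.

Now I read the drawings atom by atom. C2 carries the cyano group. C8 is the methylene end of the chain, and C9 and C6 are its two middle carbons. C2 and C9 share a double bond, and so do C6 and C8. C3 carries the nitro group. C4 carries the methyl group, and C3 and C4 share a double bond. Two bonds form: C8-C3 and C2-C4. The atoms C2, C9, C6, C8, C3 and C4 then make a ring of six atoms. C6-C9 rises to a double bond. C8-C6 drops to a single bond. C9-C2 drops to a single bond. C3-C4 drops to a single bond. The path is the exo one. That finishes what the drawings give me.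

Now the forecaster's reasoning, step by step. The forecaster reasoned that the cyano group and the nitro group would both pull electrons. It concluded that the pairing would be electronically mismatched. It expected weak polarization between the partners, and that should push the barrier up. It also reasoned that the cis cyano group would make the needed diene arrangement costly. The forecaster expected the two contacts to be unequal. It reasoned that C2-C4 would lag, since that contact would join two substituted carbons. It reasoned that C8-C3 would run ahead, on the mistaken premise that the nitro group should invite attack at C3 (in a nitroalkene the electrophilic carbon is the far one, here C4). C8-C3 should therefore be the shorter contact at the transition state, and C2-C4 should be the longer. It judged that neither partner would dominate electronically. It concluded that the transition state would be central.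

That is the forecast. Now I go to the calculation, one question at a time.

What does the path look like overall? The path has a single stage. I write that down and move on.

The barrier comes next. The level is ωB97M-V/def2-TZVP//B3LYP-D3(BJ)/def2-SVP in the gas phase and the energies are given in electronic energy, unless something else is named; a barrier is counted from the separated molecules. The calculation finds a 25.2 kcal/mol barrier in electronic energy above the separated molecules at ωB97M-V/def2-TZVP//B3LYP-D3(BJ)/def2-SVP in the gas phase. The blind forecast of 25.0 kcal/mol for the barrier in electronic energy above the separated molecules at ωB97M-V/def2-TZVP//B3LYP-D3(BJ)/def2-SVP in the gas phase lies 0.2 kcal/mol under the calculated value and counts as a hit. For the whole step I note a reaction energy in electronic energy between the separate, relaxed molecules of the two sides at ωB97M-V/def2-TZVP//B3LYP-D3(BJ)/def2-SVP in the gas phase that comes to -44.8 kcal/mol.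

I want the frontier orbitals down before the geometry. I note the HOMO of partner A at -7.1 eV at B3LYP-D3(BJ)/def2-SVP and the HOMO of partner B at -8.0 eV at B3LYP-D3(BJ)/def2-SVP. Beside them stand the LUMO of partner A at -2.4 eV at B3LYP-D3(BJ)/def2-SVP and the LUMO of partner B at -2.4 eV at B3LYP-D3(BJ)/def2-SVP. That gives two possible pairings across the partners. The gap from the HOMO of partner B to the LUMO of partner A at B3LYP-D3(BJ)/def2-SVP, 5.6 eV, is larger than the gap from the HOMO of partner A to the LUMO of partner B at B3LYP-D3(BJ)/def2-SVP, 4.6 eV.

Now the contacts themselves, one at a time. I take C8-C3. The optimised structure has a C8-C3 distance of 2.24 Å at the transition state. The forecast of 2.15 Å for C8-C3 is 0.09 Å shorter than the calculated value and counts as a hit.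

Its counterpart is C2-C4. Here the geometry gives a C2-C4 distance of 2.30 Å. The forecast of 2.40 Å for C2-C4 is 0.10 Å longer than the calculated value and counts as a hit. I put the pair side by side. C8-C3 at the transition state, 2.24 Å, is shorter than C2-C4, 2.30 Å. For scale, I set beside these a C8-C3 distance of 1.53 Å at the product end of the path and a C2-C4 distance of 1.55 Å.

Lengths alone do not finish the job, so I turn to bond orders. The bond orders are of Wiberg's kind, in the IAO basis and the charges are IAO charges, at B3LYP-D3(BJ)/def2-SVP. The bond order of C8-C3 at the transition state, 0.35, and that of C2-C4, 0.33, are about the same. On the chain of partner A the calculation has a C8-C6 bond order of 1.48 at the transition state, a C6-C9 bond order of 1.41 and a C9-C2 bond order of 1.41. On partner B there is a C3-C4 bond order of 1.45.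

How far have the two forming bonds come? I take them one by one. C8-C3 has made 35% of its change in bond order. C2-C4 has made 34% of its change in bond order. Along the path C8-C3 and C2-C4 change together. At the transition state, C8-C3 and C2-C4 are about equally far along. One number covers the pair: the calculation arrives at a synchronicity of 0.98 at the transition state.

Last question: where on the path does the saddle point stand? On average the two forming bonds stand at 35% of their change in bond order at the transition state. The blind forecast that the transition state would be central does not hold: the saddle point is early.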